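`C[N+:1](=[CH2:3])[CH2-:5].C[C:2]#[CH:8]`

In both reactions the same propyne, `[CH:8]#[C:2]C`, meets an azomethine ylide with a methyl group on N1. In the drawn ylide, N1 carries the positive formal charge and stands between the two carbon ends, C3 and C5, of which C5 carries the negative one. Propyne offers C2, which bears its methyl group, and the terminal C8. In each reaction C3-C8 and C5-C2 form, C3-N1 drops to a single bond and C8-C2 drops to a double bond. The product is a ring of five atoms: N1, C3, C8, C2 and C5. With hydrogen on C3, the hydrogen member, the reaction is `C[N+:1](=[CH2:3])[CH2-:5].C[C:2]#[CH:8]>>C[N:1]1[CH2:3][CH:8]=[C:2](C)[CH2:5]1`.

One thing differs. In the vinyl member a vinyl group replaces that hydrogen on C3, and the ylide becomes `C=C/C=[N+](\[CH2-])C`, with the reaction `C=C/[CH:3]=[N+:1](/C)[CH2-:5].C[C:2]#[CH:8]>>C=C[C@H:3]1[N:1](C)[CH2:5][C:2](C)=[CH:8]1`. The group therefore sits directly on an atom that gains a bond, whereas C5, at the other end of the ylide, bears two hydrogens in both reactions. How high is the barrier with the vinyl group in place? Does the new bond at C3 respond, or the one at the other end? Which of the two new bonds has come further in each member?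

Barriers are counted from the separated molecules; unless something else is named they are given in electronic energy, in the gas phase, at ωB97M-V/def2-TZVP//B3LYP-D3(BJ)/def2-SVP. In the calculation, from the hydrogen member to the vinyl member the barrier in electronic energy above the separated molecules at ωB97M-V/def2-TZVP//B3LYP-D3(BJ)/def2-SVP in the gas phase goes up by 2.0 kcal/mol, from 1.6 kcal/mol to 3.6 kcal/mol.

Bond orders are Wiberg bond orders in the IAO basis, at B3LYP-D3(BJ)/def2-SVP. At the saddle points, the transition state is early in both members. The vinyl group stands on C3. The bond to ask about next is C3-C8, the one that forms at that atom. Across the pair, the two members are about the same in the C3-C8 distance and the share of its change in bond order that C3-C8 has made, all at the transition state.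

Neither C5 nor C2 carries a new group. The next bond to ask about is C5-C2. In the optimised structures, C5-C2 at the transition state of the vinyl member, 2.36 Å, is shorter than that bond at the transition state of the hydrogen member, 2.52 Å. Its progress can be read in the same way: the share of its change in bond order that C5-C2 has made at the transition state of the vinyl member, 24%, is larger than that at the transition state of the hydrogen member, 18%.

Now each member on its own. For the hydrogen member, C3-C8 at the transition state of the hydrogen member, 2.51 Å, and C5-C2, 2.52 Å, are about the same, and C3-C8 and C5-C2 are about equally far along at the transition state of the hydrogen member. For the vinyl member, C5-C2 at the transition state of the vinyl member, 2.36 Å, is shorter than C3-C8, 2.50 Å, and C5-C2 and C3-C8 are about equally far along at the transition state of the vinyl member.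

Where does each step end? As computed, the reaction energy in electronic energy between the separate, relaxed molecules of the two sides at ωB97M-V/def2-TZVP//B3LYP-D3(BJ)/def2-SVP in the gas phase for the vinyl member, -81.1 kcal/mol, is higher than that for the hydrogen member, -86.0 kcal/mol. The geometry calculation has barriers of its own: the barrier in electronic energy above the separated molecules at B3LYP-D3(BJ)/def2-SVP in the gas phase for the vinyl member, 1.8 kcal/mol, is higher than that for the hydrogen member, -0.8 kcal/mol.

Which C5-C2 distance goes with the lower barrier in this pair?

In this pair the lower barrier in electronic energy above the separated molecules at ωB97M-V/def2-TZVP//B3LYP-D3(BJ)/def2-SVP in the gas phase goes with the longer C5-C2 distance at the transition state.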